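`[CH:3]#[N+:5][NH-:7].CC(=O)OCC/[CH:2]=[N:6]/C`

Five atoms make up the ring in which the bonds change: C3, N5 and N7 from one partner, C2 and N6 from the other. The step as drawn is `[CH:3]#[N+:5][NH-:7].CC(=O)OCC/[CH:2]=[N:6]/C>>CC(=O)OCC[C@@H:2]1[NH:7][N:5]=[CH:3][N:6]1C`. The step drawn here, read from left to right, is a 1,3-dipolar cycloaddition of a nitrile imine to an imine.

One partner, `[CH:3]#[N+:5][NH-:7]`, is a chain of three heavy atoms. C3 carries one hydrogen and is joined to N5 by a triple bond. N5 bears a positive formal charge and is joined by a single bond to N7, which bears a negative formal charge and one hydrogen. The other partner, `CC(=O)OCC/[CH:2]=[N:6]/C`, holds a double bond between C2 and N6. N6 bears a methyl group, and C2 carries a two-carbon chain that ends in an acetate ester.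

Two bonds form, C3-N6 and N7-C2. In the drawn product, `CC(=O)OCC[C@@H:2]1[NH:7][N:5]=[CH:3][N:6]1C`, the five atoms stand in a ring: C2 is joined to N6 and N7, N7 to N5, N5 to C3 by a double bond, and C3 to N6. The formal charges on N5 and N7 are gone, and C2 is now a stereocentre.

The path can now be followed from the reactant end. Unless something else is named, an energy here is an electronic energy at B3LYP-D3(BJ)/def2-SVP in the gas phase and a barrier is counted from the complex of the two partners. The bond orders are of Wiberg's kind, in the IAO basis. Two pairs of atoms carry the new bonds, C3 with N6 and N7 with C2. In the calculation, 1% of the way along the stretch of the path in which the bonds change, the electronic energy at B3LYP-D3(BJ)/def2-SVP in the gas phase lies 7.9 kcal/mol above the complex of the two partners; C3-N6 measures 2.44 Å (bond order 0.09), N7-C2 measures 2.92 Å (0.03).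

Where does the transition state lie on this path, and how high does it stand? The transition state is reached at 19% of the stretch of the path in which the bonds change. The saddle point comes with a barrier of 11.5 kcal/mol in electronic energy above the complex of the two partners at B3LYP-D3(BJ)/def2-SVP in the gas phase. Beside it stands a barrier of 11.3 kcal/mol in electronic energy above the complex of the two partners at ωB97M-V/def2-TZVP//B3LYP-D3(BJ)/def2-SVP in the gas phase.

Is this transition state early or late? Early or late is judged here by the bond orders: on average the two forming bonds have come 19% of their way at the transition state (early under 40%, late over 60%), which makes it early; the place on the way, in per cent of the stretch, is a second measure.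

Which of the two new bonds has come further at the transition state, C3-N6 or N7-C2? At the transition state, C3-N6 is further along than N7-C2.

And do C3-N6 and N7-C2 change together or one after the other? Along the path C3-N6 changes before N7-C2. Each bond has its own mark on the path: C3-N6 has made half of its change by 27% of the stretch of the path in which the bonds change, and N7-C2 has made half of its change by 73% of that stretch. The path runs in two stages through a single transition state, with no minimum between them.

The same four atoms, C3, N6, N7 and C2, are the ones to read again: 100% of the way along the stretch of the path in which the bonds change, the electronic energy at B3LYP-D3(BJ)/def2-SVP in the gas phase lies 40.0 kcal/mol below the complex of the two partners; C3-N6 measures 1.43 Å (bond order 1.04), N7-C2 measures 1.49 Å (0.96).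

The path goes on beyond the point at 100% of that stretch: the energy there is still 9.3 kcal/mol above the minimum at the product end of the path. The step has a reaction energy of -49.3 kcal/mol in electronic energy between the minima at the two ends of the path at B3LYP-D3(BJ)/def2-SVP in the gas phase.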